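Two bonds have to be made in `Fc1ccccc1[C:8]#[N+:1][S-:5].c1coc([C:3]#[CH:7])c1>>Fc1ccccc1-[c:8]1[n:1][s:5][cH:7][c:3]1-c1ccco1`: C8-C3 and S5-C7. Nothing has to be broken outright, but C8-N1 and C3-C7 both start as drawn triple bonds and both end as bonds inside a ring.

Take the partners one at a time. The nitrile sulfide `Fc1ccccc1[C:8]#[N+:1][S-:5]` is a chain of three atoms: C8 is triply bonded to N1, and N1 is singly bonded to S5. As drawn, N1 carries the formal plus and S5 the formal minus. C8 also carries a phenyl ring with fluorine on the ring carbon next to the point of attachment.

The alkyne `[CH:7]#[C:3]c1ccco1` contributes two carbons. C3 carries the furan ring, attached through the ring carbon next to the oxygen, and C7 is the terminal carbon with the hydrogen on it.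

Now count the ring as drawn. The chain supplies C8, N1 and S5, the alkyne supplies C3 and C7, and joining the two ends of each partner closes a ring of five atoms. The product `Fc1ccccc1-[c:8]1[n:1][s:5][cH:7][c:3]1-c1ccco1` is that ring, an isothiazole, and going around it reads C8, N1, S5, C7, C3.

The drawing also fixes which end goes where. Sulfur ends up on the carbon with the hydrogen, and the carbon with the fluorinated phenyl ring ends up on the carbon with the furan, so the two aryl rings stand on neighbouring ring atoms. The formal charges of the chain are gone in the product. Neither the furan ring nor the fluorinated phenyl ring has a bond that changes in this step.

What remains is the height of the barrier to this ring closure.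

Each number in a solvent rests on single points at the gas-phase geometries, in electronic energy at B3LYP-D3(BJ)/def2-SVP, and is set against the gas phase; the barrier is counted from the complex of the two partners; up to 0.5 kcal/mol counts as about the same. For this step the calculation gives a barrier of 15.2 kcal/mol in the gas phase. With the conductor-like model, acetonitrile raises the barrier by 1.3 kcal/mol; toluene raises it by 0.6 kcal/mol. With SMD, acetonitrile raises the barrier by 1.4 kcal/mol; toluene raises it by 1.0 kcal/mol. For each solvent the two continuum models, the conductor-like one and SMD, give barriers within 0.5 kcal/mol of each other. The charges are IAO charges. The labelled atoms are C8, N1 and S5, the carbon, nitrogen and sulfur of the nitrile sulfide chain, and C3 and C7, the furan-bearing and hydrogen-bearing carbons of the alkyne; C8-C3 and S5-C7 form at them, and C8-N1 and C3-C7 pass from drawn triple bonds to ring bonds. At the transition state the labelled atoms bear 0.12 e more charge, signs aside, than at the reactant end of the path. Of every 100 steps computed alike whose labelled atoms bear over 0.10 e more charge, signs aside, at the transition state, acetonitrile in the conductor-like model lowers the barrier in 62, leaves it about the same in 21 and raises it in 17: this step is one of the 17 with the higher barrier; in SMD acetonitrile raises this step's barrier.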